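Look first at which groups sit on the reacting atoms in `C=[CH:6][O:9]C.N=[C:4]=[O:7]>>[H]/N=[C:4](/[O:7][CH:6]=C)[O:9]C`. On one side C6 carries a methylene end through its double bond and is joined to O9, and O9 carries a methyl group; on the other side C4 stands between O7 and the nitrogen of an imino group, with a double bond to each. What changes in this step is this: two carbon-oxygen bonds form, a carbon-oxygen bond breaks and a carbon-oxygen double bond becomes a single bond; the class of this step holds steps that start from two molecules, taken from a public data set and computed anew, that share one pattern of such changes with it. The class takes in which changing bonds share an atom and leaves out all else in a structure; in size the members go up to 10 non-hydrogen atoms. Which molecule is which? The left one, `C=[CH:6][O:9]C`, is methyl vinyl ether, and the right one, `N=[C:4]=[O:7]`, is isocyanic acid. Where do the changes fall? The C6-O9 bond breaks, and O9 is the oxygen that takes up the new bond O9-C4. C6 gets its new partner in O7, as C6-O7 forms. The C4-O7 bond drops to a single bond. What do these four atoms make at the saddle point? There C4, O7, C6 and O9 form a ring of four atoms. And what is new in the product, `[H]/N=[C:4](\[O:9]C)[O:7][CH:6]=C`? C4 now bears the methoxy group through O9 and the vinyl group through O7, next to its double bond to nitrogen. Geometries from B3LYP-D3(BJ)/def2-SVP; on them electronic energies in the gas phase, barriers from the separated molecules. From B3LYP-D3(BJ)/def2-SVP to ωB97M-V/def2-TZVP this step's barrier goes from 66.7 kcal/mol to 67.2 kcal/mol: by +0.5 kcal/mol. Eight of ten of the 102 steps of its class computed alike show a move between +1.4 kcal/mol and +4.6 kcal/mol, with a median of +2.9 kcal/mol: this step lies under the lower end of that span. Add the class's median to a barrier at B3LYP-D3(BJ)/def2-SVP: in eight of ten or more of these steps the sum lay within 1.7 kcal/mol of the barrier at ωB97M-V/def2-TZVP; on a next step of the class allow for as much. Two distances for this step: 0.5 kcal/mol between its barriers at B3LYP-D3(BJ)/def2-SVP and at ωB97M-V/def2-TZVP as they stand, 2.4 kcal/mol once the median is added (69.6 kcal/mol): the latter is outside the allowance; here the barrier at B3LYP-D3(BJ)/def2-SVP taken as it is lies nearer than the sum. This step is one of the 102 steps counted.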